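`N[C:2](=[C:8]=O)/[CH:3]=[C:6](\N)O`

The bonds to be made and changed carry these labels, C6-C8, C6-C3, C2-C3 and C2-C8, in `N[C:2](=[C:8]=O)/[CH:3]=[C:6](\N)O>>N[C:2]1=[CH:3][C@@:6](N)(O)[C:8]1=O`. The class of this step gathers steps that start from one molecule, drawn from a public data set and recomputed alike, in each of which, as here, a carbon-carbon bond forms, a carbon-carbon single bond becomes a double bond and two carbon-carbon double bonds become single bonds. In the steps of one class the same bonds change and the same ones share an atom; the members have at most 10 non-hydrogen atoms. The reactant is an open chain of four carbons, C8, C2, C3 and C6, with a ketene at one end: C8 is double-bonded to C2 and to an oxygen. C2 bears an amino group and is joined by a single bond to C3, which carries one hydrogen. C3 is double-bonded to C6, and C6 bears an amino group and a hydroxyl group. The two ends of the carbon chain are C8 and C6, and these are the atoms that link up. C6-C8 forms as a new single bond. C6-C3 drops to a single bond. C2-C3 rises to a double bond. C2-C8 drops to a single bond. What is new in the product is a four-membered carbon ring, a cyclobutenone. C8 is now a ring ketone carbon, C2 an alkene carbon of the ring with its amino group, and C6 a saturated ring carbon holding amino and hydroxyl groups on one atom, a stereocentre as drawn. Both barriers are electronic energies in the gas phase, counted from the minimum at the reactant end of the path, on geometries from B3LYP-D3(BJ)/def2-SVP. This step's barrier reads 27.0 kcal/mol at B3LYP-D3(BJ)/def2-SVP and 30.6 kcal/mol at ωB97M-V/def2-TZVP, a move by +3.6 kcal/mol. Of its class 388 steps are computed alike: for them that move has a median of +1.2 kcal/mol, and eight of ten lie between -0.1 kcal/mol and +2.5 kcal/mol: this step lies over the upper end of that span. A median move of +1.2 kcal/mol is less than the scatter around it: the allowance counts for more than the median; for a next step of this class computed alike, add the class's median to its barrier at B3LYP-D3(BJ)/def2-SVP and allow 1.3 kcal/mol either way for the barrier at ωB97M-V/def2-TZVP: in the class itself that held for eight of ten or more of the steps. For this step the sum of 27.0 kcal/mol and the median is 28.2 kcal/mol; the barrier at ωB97M-V/def2-TZVP is 30.6 kcal/mol, 2.4 kcal/mol away, outside the allowance; without the median the distance is 3.6 kcal/mol. This step is one of the 388 steps counted.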